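How high is the barrier of the ring closure `C[C:3](C)=[C:2](O)[CH:5]=[C:1](N)N>>C[C:3]1(C)[C:2](O)=[CH:5][C:1]1(N)N`, and how far does that number differ from level to level on one set of optimised structures?

C1 carries two amino groups, and C3 carries two methyl groups. C2 bears the hydroxyl group and stands next to C3, while C5 bears one hydrogen and links C2 to C1. The drawn reactant is an open chain of four carbons, C3, C2, C5 and C1, with the double bonds C2-C3 and C1-C5 joined by the single bond C2-C5. The drawn product is a four-membered ring. To reach it, C1-C3 forms, C2-C3 drops to a single bond, C1-C5 drops to a single bond, and C2-C5 rises to a double bond. The hydroxyl group stays on C2. At the transition state the reacting atoms form a ring of four atoms.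

The saddle point and the minima on both sides were optimised at B3LYP-D3(BJ)/def2-SVP, and B3LYP/def2-SVP, M06-2X/def2-TZVP and ωB97M-V/def2-TZVP are single points on those same structures. What barrier does each of these levels give for this one saddle point? What reaction energy goes with it? And how far does each barrier stand from the value at the level of the optimisation?

Unless something else is named, an energy here is an electronic energy at B3LYP-D3(BJ)/def2-SVP in the gas phase, and a barrier is counted from the minimum at the reactant end of the path. For this ring closure the calculation arrives at a barrier in electronic energy above the minimum at the reactant end of the path at B3LYP-D3(BJ)/def2-SVP in the gas phase that comes to 42.5 kcal/mol. The single points then supply a barrier in electronic energy above the minimum at the reactant end of the path at B3LYP/def2-SVP//B3LYP-D3(BJ)/def2-SVP in the gas phase that comes to 44.0 kcal/mol. Next comes a barrier in electronic energy above the minimum at the reactant end of the path at M06-2X/def2-TZVP//B3LYP-D3(BJ)/def2-SVP in the gas phase that comes to 45.7 kcal/mol. The closing entry for the saddle point is a barrier in electronic energy above the minimum at the reactant end of the path at ωB97M-V/def2-TZVP//B3LYP-D3(BJ)/def2-SVP in the gas phase that comes to 44.1 kcal/mol.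

Now the two ends of the path. The ring closure carries a reaction energy in electronic energy between the minima at the two ends of the path at B3LYP-D3(BJ)/def2-SVP in the gas phase that comes to 18.3 kcal/mol. Next stands a reaction energy in electronic energy between the minima at the two ends of the path at B3LYP/def2-SVP//B3LYP-D3(BJ)/def2-SVP in the gas phase that comes to 19.6 kcal/mol. Then comes a reaction energy in electronic energy between the minima at the two ends of the path at M06-2X/def2-TZVP//B3LYP-D3(BJ)/def2-SVP in the gas phase that comes to 16.2 kcal/mol. The remaining single point yields a reaction energy in electronic energy between the minima at the two ends of the path at ωB97M-V/def2-TZVP//B3LYP-D3(BJ)/def2-SVP in the gas phase that comes to 13.5 kcal/mol.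

What remains is the distance of each barrier from the level of the optimisation, taken in the same order. At B3LYP-D3(BJ)/def2-SVP, in electronic energy, the D3(BJ) dispersion term lowers the barrier, counted from the minimum at the reactant end of the path, by 1.6 kcal/mol. Going from B3LYP-D3(BJ)/def2-SVP to M06-2X/def2-TZVP//B3LYP-D3(BJ)/def2-SVP, in electronic energy in the gas phase, raises the barrier, counted from the minimum at the reactant end of the path, by 3.2 kcal/mol. Going from B3LYP-D3(BJ)/def2-SVP to ωB97M-V/def2-TZVP//B3LYP-D3(BJ)/def2-SVP, in electronic energy in the gas phase, raises the barrier, counted from the minimum at the reactant end of the path, by 1.6 kcal/mol.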